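Two bonds have to be made in `O=[C:4]=[C:7](Cl)Cl.FC(F)(F)[C:5]#[C:8]Cl>>O=[C:4]1[C:7](Cl)(Cl)[C:5](C(F)(F)F)=[C:8]1Cl`: C7-C5 and C4-C8. No bond is drawn as breaking. C7-C4 drops to a single bond, and C8-C5 goes from triple to double in the drawing. Reading the partners off the structures: C4 keeps its oxygen, C7 keeps both chlorines, C5 carries the trifluoromethyl group and C8 carries one chlorine. Walking around the new ring of the product, I pass C4, C7, C5, C8 and arrive back at C4. The step drawn here, read from left to right, is a [2+2] cycloaddition of a ketene with an alkyne to a cyclobutenone.

What is open: how high does the saddle point between these two ends stand, and what do I even mean by "the barrier" when one saddle point can be quoted as several numbers? Which kind of energy do I write down, and with which functional? Does the number stay put from one choice to the next, and in which direction does it go if it moves?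

For these notes, the level is ωB97M-V/def2-TZVP//B3LYP-D3(BJ)/def2-SVP in the gas phase, the energies are given in electronic energy and a barrier is counted from the separated molecules, unless something else is named. My reference number for this saddle point is a barrier of 26.1 kcal/mol above the separated molecules, in electronic energy at ωB97M-V/def2-TZVP//B3LYP-D3(BJ)/def2-SVP in the gas phase.

Now the kinds of energy, one rung at a time. With zero-point energy included, my notes carry a barrier of 25.9 kcal/mol above the separated molecules, in electronic energy with zero-point energy at ωB97M-V/def2-TZVP//B3LYP-D3(BJ)/def2-SVP in the gas phase. As a shift, going from electronic energy to electronic energy with zero-point energy at B3LYP-D3(BJ)/def2-SVP in the gas phase moves the barrier, counted from the separated molecules, by 0.2 kcal/mol: the two values count as about the same. The next rung is enthalpy, where the saddle point has a barrier of 25.9 kcal/mol above the separated molecules, in enthalpy at ωB97M-V/def2-TZVP//B3LYP-D3(BJ)/def2-SVP in the gas phase. Here the shift is this: going from electronic energy to enthalpy at B3LYP-D3(BJ)/def2-SVP in the gas phase moves the barrier, counted from the separated molecules, by 0.2 kcal/mol: the two values count as about the same. Then comes free energy, with a barrier of 36.8 kcal/mol above the separated molecules, in free energy (harmonic, 1 atm) at ωB97M-V/def2-TZVP//B3LYP-D3(BJ)/def2-SVP in the gas phase. Written as a shift, going from electronic energy to free energy (harmonic, 1 atm) at B3LYP-D3(BJ)/def2-SVP in the gas phase raises the barrier, counted from the separated molecules, by 10.7 kcal/mol.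

Low modes after Grimme, for my later self: each vibration's entropy is placed between that of a harmonic oscillator and that of a free rotor, the softer the vibration the closer to the rotor, while zero-point energy and enthalpy stay harmonic. Under that treatment the saddle point carries a barrier of 38.4 kcal/mol above the separated molecules, in free energy (low modes after Grimme, 1 atm) at ωB97M-V/def2-TZVP//B3LYP-D3(BJ)/def2-SVP in the gas phase. In shift form, going from electronic energy to free energy (low modes after Grimme, 1 atm) at B3LYP-D3(BJ)/def2-SVP in the gas phase raises the barrier, counted from the separated molecules, by 12.3 kcal/mol.

The remaining rung is the standard state. For the harmonic treatment, the change of standard state brings a barrier of 34.9 kcal/mol above the separated molecules, in free energy (harmonic, 1 M) at ωB97M-V/def2-TZVP//B3LYP-D3(BJ)/def2-SVP in the gas phase. For low modes after Grimme, the same change brings a barrier of 36.5 kcal/mol above the separated molecules, in free energy (low modes after Grimme, 1 M) at ωB97M-V/def2-TZVP//B3LYP-D3(BJ)/def2-SVP in the gas phase.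

Now the structures stay put and the level changes. With the saddle point and the minima on both sides kept as optimised at B3LYP-D3(BJ)/def2-SVP, the barrier in electronic energy above the separated molecules in the gas phase comes to 18.8 kcal/mol at B3LYP-D3(BJ)/def2-SVP, 21.7 kcal/mol at B3LYP-D3(BJ)/def2-TZVP, 26.9 kcal/mol at M06-2X/def2-TZVP, 25.2 kcal/mol at ωB97X-D/def2-SVP and 26.1 kcal/mol at ωB97M-V/def2-TZVP. Written against the level of the geometry, going from B3LYP-D3(BJ)/def2-SVP to B3LYP-D3(BJ)/def2-TZVP//B3LYP-D3(BJ)/def2-SVP, in electronic energy in the gas phase, raises the barrier, counted from the separated molecules, by 2.9 kcal/mol. Likewise, going from B3LYP-D3(BJ)/def2-SVP to ωB97X-D/def2-SVP//B3LYP-D3(BJ)/def2-SVP, in electronic energy in the gas phase, raises the barrier, counted from the separated molecules, by 6.4 kcal/mol. And for the remaining functional, going from B3LYP-D3(BJ)/def2-SVP to M06-2X/def2-TZVP//B3LYP-D3(BJ)/def2-SVP, in electronic energy in the gas phase, raises the barrier, counted from the separated molecules, by 8.1 kcal/mol.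

Where the step leads is the open item left on my list. The step ends on a reaction energy that comes to -56.4 kcal/mol between the minima at the two ends of the path, in electronic energy at ωB97M-V/def2-TZVP//B3LYP-D3(BJ)/def2-SVP in the gas phase. The same path carries a reaction energy that comes to -56.0 kcal/mol between the minima at the two ends of the path, in electronic energy at B3LYP-D3(BJ)/def2-SVP in the gas phase.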